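I start with what is drawn. The diene is `Cl/[CH:1]=[CH:5]/[CH:9]=[CH2:4]`. It is a chain of four carbons, C1, C5, C9 and C4. C1 carries a chlorine and one hydrogen. C4 is a plain methylene end. The partner is `N#C/[CH:7]=[CH:2]\C#N`. Its double bond joins C7 and C2, and each of these two carbons bears one cyano group and one hydrogen. The two cyano groups stand on the same side of that double bond.

Now I pair the ends. C4 meets C7, and C4-C7 forms. C1 meets C2, and C1-C2 forms. That closes a ring of six carbons. Inside it, C9-C5 rises to a double bond. C4-C9 drops to a single bond, C5-C1 drops to a single bond, and C7-C2 drops to a single bond. I write the whole change out once: `Cl/[CH:1]=[CH:5]/[CH:9]=[CH2:4].N#C/[CH:7]=[CH:2]\C#N>>N#C[C@H:7]1[CH2:4][CH:9]=[CH:5][C@H:1](Cl)[C@H:2]1C#N`.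

Where is the fork? The bonds are the same in both paths. The difference lies in the carbon that bears the chlorine. The exo path ends in `N#C[C@@H:2]1[C@@H:1](Cl)[CH:5]=[CH:9][CH2:4][C@@H:7]1C#N`. The endo path ends in `N#C[C@@H:2]1[C@H:1](Cl)[CH:5]=[CH:9][CH2:4][C@@H:7]1C#N`. The two products differ in the configuration at C1 and in nothing else that is drawn. In both paths the reacting atoms form a ring of six atoms at the transition state.

Before any number I note what a forecaster who saw only the structures said. The forecaster reasoned that the chlorine would interfere little with the cyano groups in either approach. It reasoned that the cyano groups would decide the matter. The forecaster pictured an attraction between the cyano groups and the diene in the endo approach, and it thought that the exo approach would give this up. The forecaster argued that a cyano group is slender, so that the endo arrangement should ask little in return. The forecaster expected that the endo path would have the lower barrier.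

I fix the convention: barriers are counted from the separated molecules; unless something else is named they are given in electronic energy, in the gas phase, at ωB97M-V/def2-TZVP//B3LYP-D3(BJ)/def2-SVP. On the two barriers, the blind forecast that the endo path would have the lower barrier does not hold: the barrier in electronic energy above the separated molecules at ωB97M-V/def2-TZVP//B3LYP-D3(BJ)/def2-SVP in the gas phase on the endo path, 18.0 kcal/mol, and that on the exo path, 18.4 kcal/mol, are about the same.

I want the gap stated by itself. In the calculation, the barrier in electronic energy above the separated molecules at ωB97M-V/def2-TZVP//B3LYP-D3(BJ)/def2-SVP in the gas phase of the exo path and that of the endo path lie 0.4 kcal/mol apart, which counts as about the same.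

Next I follow each path to its saddle point. I take the exo path and look at the two new bonds: C1-C2 at the exo transition state, 2.32 Å, is longer than C4-C7, 2.17 Å. Then I do the same for the endo path, where C1-C2 at the endo transition state, 2.32 Å, is longer than C4-C7, 2.17 Å.

How far along are these saddle points? One note goes in front: the bond orders are of Wiberg's kind, in the IAO basis, at B3LYP-D3(BJ)/def2-SVP. With that settled, the transition state is early in both paths.

What sets the two saddle points apart in geometry? I line them up, and the two paths are about the same in the C4-C7 distance, the C1-C2 distance, the mean share of their change in bond order that the two forming bonds have made and the synchronicity, all at the transition state.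

I turn to the product side, where the drawn structures do differ. The optimised products show that the reaction energy in electronic energy between the separate, relaxed molecules of the two sides at ωB97M-V/def2-TZVP//B3LYP-D3(BJ)/def2-SVP in the gas phase on the exo path, -48.7 kcal/mol, is lower than that on the endo path, -46.4 kcal/mol.

I also check the barriers at the level of the geometries themselves. There, the barrier in electronic energy above the separated molecules at B3LYP-D3(BJ)/def2-SVP in the gas phase on the endo path, 12.1 kcal/mol, and that on the exo path, 12.2 kcal/mol, are about the same.

I commit to the verdict on the fork: the endo path and the exo path lie too close to name a winner.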